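Which bonds change in `CC(C)(C)[C:4]([C-:9](C#N)[N+:5](C)=[CH2:8])=[O:6]>>CC(C)(C)[C:4]1=[C:9](C#N)[N:5](C)[CH2:8][O:6]1`, and where does the computed barrier of this step stand in its class? The step drawn here, read from left to right, is a ring closure of an acyl azomethine ylide to a 4-oxazoline. C9 carries the formal negative charge, bears the cyano group and is singly bonded to N5 and C4. N5 carries the formal positive charge, bears a methyl group and is doubly bonded to C8, a methylene end with two hydrogens. C4 bears the tert-butyl group and is doubly bonded to O6, the carbonyl oxygen. The carbonyl oxygen and the methylene end are the atoms that meet: C8-O6 forms, the one new bond of the step. N5-C8 drops to a single bond, and C4-O6 drops to a single bond. C9-C4 rises to a double bond. Neither N5 nor C9 carries a formal charge in the product, and O6 is singly bonded to two carbons. The product holds a ring of five atoms: O6, C4, C9, N5 and C8. One level serves throughout, B3LYP-D3(BJ)/def2-SVP, and the energies are electronic; every structure stays as optimised in the gas phase; a solvent model changes the energy alone; barriers are heights above the reactant at its lowest located minimum. For this step a barrier of 8.3 kcal/mol in the gas phase stands beside one of 8.6 kcal/mol in a conductor-like polarizable continuum model of acetonitrile: a change of +0.3 kcal/mol. With 43 steps of this class counted, the barrier shifts by a median of +1.2 kcal/mol, in eight of ten steps by +0.4 kcal/mol to +2.0 kcal/mol; this step is one of the counted; it lies below that span. If a further step of this class is in question, the class's rule gives that step's barrier in the conductor-like model of acetonitrile as the one in the gas phase plus 1.2 kcal/mol; the margin that goes with the estimate is 0.8 kcal/mol, the farthest that the span runs from its median; the margin is as wide as the shift scatters in the class and says nothing of a model's accuracy; the margin of this class is larger than half of its median shift (0.8 kcal/mol against 1.2 kcal/mol): in eight of ten counted steps the barrier shifts the same way, by +0.4 kcal/mol at one end and +2.0 kcal/mol at the other. For the step at hand, 8.3 kcal/mol plus 1.2 kcal/mol gives 9.5 kcal/mol, while the conductor-like model of acetonitrile gives 8.6 kcal/mol; the two lie 0.9 kcal/mol apart, outside the margin; had nothing been added, only 0.3 kcal/mol would lie between the two: this step is served better without the rule.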